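`C[C:6](=O)[O:9]/[CH:8]=[C:5](/CC#N)[C:3](C)=[O:2]>>C[C:6](=O)[O:2]/[C:3](C)=[C:5](/CC#N)[CH:8]=[O:9]`

`C[C:6](=O)[O:9]/[CH:8]=[C:5](/C1OCCO1)[C:3](C)=[O:2]>>C[C:6](=O)[O:2]/[C:3](C)=[C:5](/C1OCCO1)[CH:8]=[O:9]`

The two reactions shown share their class: either one, taken from left to right as drawn, is a 1,5-shift of an acyl group between the two oxygens of an enol ester of a 1,3-dicarbonyl compound.

The single change between the two reactions is the group on C5: a cyanomethyl group in the cyanomethyl member, a 1,3-dioxolan-2-yl group in the 1,3-dioxolan-2-yl member. On the left-hand side of each reaction stands an enol ester whose acetyl group, with its carbonyl carbon C6, is bonded to O9; O9 is the oxygen on the alkene carbon C8, and C3 with O2 is the carbonyl of a methyl ketone. On the right-hand side the acetyl group is bonded to O2, which makes C3 the enol carbon, and C8 with O9 is an aldehyde. For both members alike, the O2-C6 bond forms and the O9-C6 bond breaks. C3-C5 and C8-O9 each rise to a double bond, while O2-C3 and C5-C8 each drop to a single bond. On each side the changed group sits on C5, an atom whose bonds change, and next to C3 and C8. O2, O9 and C6, the atoms of the bonds that form and break, lie further off.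

Which member has the lower, that is the more negative, reaction energy is said only for differences above 1.0 kcal/mol; neither the kind of energy nor the medium changes: each number is an electronic reaction energy in the gas phase; right-hand side less left-hand side, taken between the reactant and the product, each at its lowest located minimum: that is either member's reaction energy; the same structures, those optimised at B3LYP-D3(BJ)/def2-SVP, are used at both levels.

At B3LYP-D3(BJ)/def2-SVP the cyanomethyl member shows a reaction energy of 3.8 kcal/mol, the 1,3-dioxolan-2-yl member one of 2.2 kcal/mol: a difference of 1.6 kcal/mol, and the 1,3-dioxolan-2-yl member lies lower.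

At ωB97M-V/def2-TZVP the reaction energy of the cyanomethyl member is 3.8 kcal/mol and that of the 1,3-dioxolan-2-yl member 2.8 kcal/mol: too close to call, the difference being 1.0 kcal/mol.

The difference, the 1,3-dioxolan-2-yl member's reaction energy less the cyanomethyl member's, is what a formal exchange would cost or give: the 1,3-dioxolan-2-yl member's reaction forwards together with the cyanomethyl member's backwards.

The shifts from B3LYP-D3(BJ)/def2-SVP to ωB97M-V/def2-TZVP are 0.0 kcal/mol (the cyanomethyl member) and +0.6 kcal/mol (the 1,3-dioxolan-2-yl member); the difference reads -1.6 kcal/mol at B3LYP-D3(BJ)/def2-SVP and -1.0 kcal/mol at ωB97M-V/def2-TZVP and so changes by 0.6 kcal/mol.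

In this class, where 310 pairs of 234 reactions are counted, the median sizes are 0.3 kcal/mol for the shift of a reaction energy and 0.3 kcal/mol for the change of a difference; in eight pairs out of ten the change stays at 0.8 kcal/mol or less; 83 pairs can be ranked at B3LYP-D3(BJ)/def2-SVP, and at ωB97M-V/def2-TZVP the ranking is unchanged in 56, reversed in none and lost, as too close, in 27; this pair is part of that count.

If a further pair from the class is to be judged, the difference at B3LYP-D3(BJ)/def2-SVP serves as the estimate at ωB97M-V/def2-TZVP, to within 0.8 kcal/mol eight times out of ten; the lower member stays the lower in 56 of 83 pairs that can be ranked; in this class one reaction energy alone shifts no more than a difference changes: 0.3 kcal/mol against 0.3 kcal/mol in the median; the 0.8 kcal/mol reflects how the differences scatter, not how accurate either level is.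

This pair's own difference changes by 0.6 kcal/mol between the two settings, within the rule's 0.8 kcal/mol; the ranking that can be given at B3LYP-D3(BJ)/def2-SVP, with the 1,3-dioxolan-2-yl member lower, is too close to call at ωB97M-V/def2-TZVP.

How often such an estimate holds was counted on some computed cases of the class; for further cases it may hold less often.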